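For the step `Clc1ccc([N:5]=[N+:9]=[N-:8])cc1.N#CC[CH:4]=[CH2:6]>>N#CC[C@H:4]1[N:8]=[N:9][N:5](c2ccc(Cl)cc2)[CH2:6]1`, how high is the barrier, and what does the transition state look like?

The forecaster reasoned that neither molecule carried a strongly activating group. It reasoned that the saturated carbon should insulate the double bond from the cyano group, which should then lower the acceptor orbital of the alkene only weakly. The forecaster judged this addition intrinsically slow. It also argued that freezing two molecules into one ordered arrangement should add to the electronic barrier. The forecaster argued that the two new bonds should not form evenly. It reasoned that the larger lobe of the acceptor orbital should sit on the unsubstituted terminal carbon C6. It expected that lobe to pair with the aryl-bearing N5, so N5-C6 should be the shorter bond at the transition state. The forecaster expected N8-C4 to be the longer bond because C4 should carry a smaller orbital coefficient. Both distances should lie between those of the separate molecules and those of finished single bonds. The forecaster concluded that the transition state should be central.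

Now to the structures as drawn and to the calculation.

The step drawn here, read from left to right, is a 1,3-dipolar cycloaddition of an azide to an alkene.

Of the two molecules, partner A is `[N-:8]=[N+:9]=[N:5]c1ccc(Cl)cc1`, which bears N5, N8 and N9, and partner B is `[CH2:6]=[CH:4]CC#N`, which bears C4 and C6. Two bonds form, N5-C6 and N8-C4, and the ring that closes holds five atoms: N5, N9, N8, C4 and C6. C6-C4 drops to a single bond, and so does N5-N9.

For the frontier orbitals of the separate partners, the calculation places the HOMO of partner A at -6.4 eV at B3LYP-D3(BJ)/def2-SVP and the LUMO of partner B at -0.2 eV at B3LYP-D3(BJ)/def2-SVP, with a gap of 6.2 eV from the HOMO of partner A to the LUMO of partner B at B3LYP-D3(BJ)/def2-SVP. The opposite pairing has the HOMO of partner B at -7.7 eV at B3LYP-D3(BJ)/def2-SVP and the LUMO of partner A at -1.3 eV at B3LYP-D3(BJ)/def2-SVP, with a gap of 6.4 eV from the HOMO of partner B to the LUMO of partner A at B3LYP-D3(BJ)/def2-SVP.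

How high is the climb? What follows is free energy (low modes after Grimme, 1 M) at ωB97M-V/def2-TZVP on geometries from B3LYP-D3(BJ)/def2-SVP in the gas phase, with each barrier counted from the complex of the two partners, wherever nothing else is named. The path has a single stage, and its saddle point has a single imaginary frequency of 403i cm-1. The calculation arrives at a barrier that comes to 25.5 kcal/mol in free energy (low modes after Grimme, 1 M) above the complex of the two partners at ωB97M-V/def2-TZVP//B3LYP-D3(BJ)/def2-SVP in the gas phase. The blind forecast of 29.0 kcal/mol for the barrier in free energy (low modes after Grimme, 1 M) above the complex of the two partners at ωB97M-V/def2-TZVP//B3LYP-D3(BJ)/def2-SVP in the gas phase came out 3.5 kcal/mol too high. Across the whole step there is a -20.1 kcal/mol reaction energy in free energy (low modes after Grimme, 1 M) between the minima at the two ends of the path at ωB97M-V/def2-TZVP//B3LYP-D3(BJ)/def2-SVP in the gas phase.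

Next come the distances of the two new bonds. The optimised saddle point has an N5-C6 distance of 2.13 Å at the transition state. The forecast of 2.10 Å for N5-C6 came out 0.03 Å too short, which counts as a hit. The other new bond stands at an N8-C4 distance of 2.13 Å. The forecast of 2.30 Å for N8-C4 came out 0.17 Å too long. N5-C6 at the transition state, 2.13 Å, and N8-C4, 2.13 Å, are about the same. The finished ring carries an N5-C6 distance of 1.46 Å at the product end of the path and an N8-C4 distance of 1.49 Å.

The motion across the saddle point involves both new bonds: N5-C6 makes up 42% of the stretching of the two forming bonds in the imaginary mode, and N8-C4 makes up 58% of the stretching of the two forming bonds in the imaginary mode.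

What remains is the look of the transition state, and for that the bond orders are the measure. The bond orders are of Wiberg's kind, in the IAO basis and the charges are IAO charges, at B3LYP-D3(BJ)/def2-SVP. The ring-forming contacts have an N5-C6 bond order of 0.34 at the transition state and an N8-C4 bond order of 0.37. Within the two original molecules the saddle point has an N5-N9 bond order of 1.39, an N8-N9 bond order of 2.09 and a C6-C4 bond order of 1.54. Measured along the path, N5-C6 has made 35% of its change in bond order, and N8-C4 has made 37% of its change in bond order. On average the two forming bonds stand at 36% of their change in bond order. The blind forecast that the transition state would be central does not hold: the saddle point is early.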